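Two bonds have to be made in `Clc1ccccc1[N:7]=[N+:4]=[N-:2].C/[CH:8]=[CH:6]\[N+](=O)[O-]>>C[C@@H:8]1[N:7](c2ccccc2Cl)[N:4]=[N:2][C@@H:6]1[N+](=O)[O-]`: N7-C8 and N2-C6 form, and no bond is drawn as breaking. C8-C6 and N4-N7 each drop to a single bond. The chain of the azide `[N-:2]=[N+:4]=[N:7]c1ccccc1Cl` runs from N7, which bears the chlorophenyl ring, through N4 to the terminal atom N2. The alkene `C/[CH:8]=[CH:6]\[N+](=O)[O-]` carries a methyl group on C8 and a nitro group on C6. The product `C[C@H]1[C@@H]([N+](=O)[O-])N=NN1c1ccccc1Cl` holds a five-membered ring of three nitrogen atoms and two carbon atoms. The step drawn here, read from left to right, is a 1,3-dipolar cycloaddition of an azide to an alkene.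

How high is the barrier of this step? From which point is it counted, and how far does the number move when the energy is taken at another level on the same geometries? Energies are given in electronic energy at ωB97M-V/def2-TZVP//B3LYP-D3(BJ)/def2-SVP in the gas phase and a barrier is counted from the separated molecules, unless something else is named. The saddle point of the step carries a 14.7 kcal/mol barrier in electronic energy above the separated molecules at ωB97M-V/def2-TZVP//B3LYP-D3(BJ)/def2-SVP in the gas phase.

The separated molecules are one possible zero. The path itself starts elsewhere, at the minimum in which the two partners lie together as a complex. The same saddle point also carries a 21.9 kcal/mol barrier in electronic energy above the complex of the two partners at ωB97M-V/def2-TZVP//B3LYP-D3(BJ)/def2-SVP in the gas phase. The distance between the two zeros also has a value at the level used for the geometries. Counted from the complex of the two partners the barrier in electronic energy at B3LYP-D3(BJ)/def2-SVP in the gas phase is 9.0 kcal/mol higher than counted from the separated molecules. Keep basis-set superposition in mind: with a double-zeta basis, partners that sit close use each other's basis functions, so the complex and the saddle point both come out a few kcal/mol too low relative to the separated molecules.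

The remaining question concerns the level. The saddle point and the minima stay as they are, and only the energy on these geometries is taken anew. Side by side, the barrier in electronic energy above the separated molecules in the gas phase, always with the saddle point and the minima on both sides as optimised at B3LYP-D3(BJ)/def2-SVP, comes to 10.3 kcal/mol at B3LYP-D3(BJ)/def2-SVP, 9.0 kcal/mol at B3LYP-D3(BJ)/6-31G(d), 13.6 kcal/mol at M06-2X/6-311+G(d,p), 13.0 kcal/mol at PBE0-D3(BJ)/def2-TZVP and 14.7 kcal/mol at ωB97M-V/def2-TZVP. Set against the level of the geometries, three of these numbers have shifts of their own. One comparison keeps the functional and changes the basis set: in electronic energy in the gas phase, the change from B3LYP-D3(BJ)/def2-SVP to B3LYP-D3(BJ)/6-31G(d)//B3LYP-D3(BJ)/def2-SVP lowers the barrier, counted from the separated molecules, by 1.3 kcal/mol. Two others change the functional as well. In the first of them, in electronic energy in the gas phase, the change from B3LYP-D3(BJ)/def2-SVP to M06-2X/6-311+G(d,p)//B3LYP-D3(BJ)/def2-SVP raises the barrier, counted from the separated molecules, by 3.3 kcal/mol. In the second, in electronic energy in the gas phase, the change from B3LYP-D3(BJ)/def2-SVP to PBE0-D3(BJ)/def2-TZVP//B3LYP-D3(BJ)/def2-SVP raises the barrier, counted from the separated molecules, by 2.7 kcal/mol.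

What remains is where the step leads, at the product end of the path. The step has a reaction energy that comes to -21.8 kcal/mol in electronic energy between the minima at the two ends of the path at ωB97M-V/def2-TZVP//B3LYP-D3(BJ)/def2-SVP in the gas phase. It also has a reaction energy that comes to -14.9 kcal/mol in electronic energy between the minima at the two ends of the path at B3LYP-D3(BJ)/def2-SVP in the gas phase.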